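Bonds to make and break, read from the drawing `CS[C:3](=[S:6])[O:5][c:1]1ccccc1C(F)(F)F>>CS[C:3]([S:6][c:1]1ccccc1C(F)(F)F)=[O:5]`: C1-S6 is new on the right, and C1-O5 is gone.

As drawn, from left to right, this step is a 1,3 shift of an aryl group from oxygen to sulfur in O-aryl thiono compounds.

Left side: a neutral dithiocarbonate ester with three atoms on the central carbon C3. S6 is doubly bonded to C3 and has no other partner. O5 is singly bonded to C3 and carries the aryl group through the ring carbon C1. The third atom on C3 belongs to a methylthio group, a sulfur capped by a methyl. The aryl group is a benzene ring with a trifluoromethyl group on a carbon next to C1, the ortho position; the other ring neighbour of C1 bears hydrogen.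

Right side: an isomer, neutral as well and again a dithiocarbonate ester, now with a carbonyl at C3. O5 is a terminal oxygen with C3 as its sole partner, and S6 links C3 to the ring. C3 holds two sulfurs, one capped by the methyl and the other, S6, capped by the aryl group.

Bond by bond: C1 passes from O5 to S6, with one bond forming and one breaking. O5-C3 rises to a double bond, and C3-S6 drops to a single bond. The reacting carbon C1 has two ring carbons and O5 as partners on the left, and two ring carbons and S6 on the right. O5 and S6 share C3 as a neighbour on both sides.

Electronic energies in the gas phase are used throughout; each reaction energy is taken between the reactant and the product, each at its lowest located minimum; the geometries come from B3LYP-D3(BJ)/def2-SVP and stay the same at both levels. At B3LYP-D3(BJ)/def2-SVP this step's reaction energy is -10.9 kcal/mol; at ωB97M-V/def2-TZVP it is -13.4 kcal/mol: the reaction energy shifts by -2.5 kcal/mol. In this class, with 253 steps counted, the median shift is -1.4 kcal/mol, with eight of ten between -1.9 kcal/mol and -1.0 kcal/mol; among those counted, this step lies under that span. For a further step in this class, take 1.4 kcal/mol off its reaction energy at B3LYP-D3(BJ)/def2-SVP to estimate the one at ωB97M-V/def2-TZVP; 0.5 kcal/mol is the margin, as far as that span reaches from the median; the margin tells how well the one level can stand in for the other in this class, not how accurate either is. For this step the rule yields -10.9 kcal/mol less 1.4 kcal/mol, that is -12.3 kcal/mol; the calculation at ωB97M-V/def2-TZVP has -13.4 kcal/mol, 1.1 kcal/mol away, outside the margin; if the 1.4 kcal/mol is left out, the gap comes to 2.5 kcal/mol.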